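Look at the reaction as drawn: `[CH:1]#[N+:4][O-:2].CO[C:6]1=[CH:5]CCCC1>>CO[C@:6]12CCCC[C@H:5]1[CH:1]=[N:4][O:2]2`. Which bonds have to be made, and which broken? Two bonds form, C1-C5 and O2-C6, and none breaks. C5-C6 drops to a single bond, and C1-N4 drops to a double bond. N4-O2 is drawn single on both sides.

What are you looking at on the left? One partner is a chain of three heavy atoms: C1 carries a hydrogen and is triple-bonded to N4, N4 bears a formal plus charge, and O2 at the other end bears a formal minus charge. The other partner is a six-membered carbon ring with one double bond, C5-C6. C6 carries a methoxy group, C5 carries a hydrogen, and the other four ring atoms are methylene carbons.

Which end goes where? Read it off the product: O2 is joined to C6, the ring carbon with the methoxy group, and C1 is joined to C5, the ring carbon with the hydrogen.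

What has become of the formal charges? The product as drawn has none. N4 is neutral, with a double bond to C1 and a single bond to O2, and O2 has two single bonds, to N4 and to C6. C1 keeps its hydrogen and now has C5 as a neighbour.

And the ring carbons? C6 holds four different neighbours: the methoxy oxygen, O2, C5 and a methylene carbon. C5 holds its hydrogen, C1, C6 and a methylene carbon. Both are stereocentres in the product as drawn, and the new ring shares C5 and C6 with the six-membered ring.

What lies between the two sides? At the saddle point the reacting atoms C1, N4, O2, C6 and C5 form a ring of five atoms. How high is the barrier to it?

Each number in a solvent rests on single points at the gas-phase geometries, in electronic energy at B3LYP-D3(BJ)/def2-SVP, and is set against the gas phase; the barrier is counted from the complex of the two partners; up to 0.5 kcal/mol counts as about the same. The calculation finds a barrier of 13.0 kcal/mol in the gas phase. The conductor-like model raises the barrier by 0.3 kcal/mol in acetonitrile and raises it by 0.2 kcal/mol in toluene: both count as about the same as in the gas phase. SMD raises the barrier by 0.5 kcal/mol in acetonitrile and raises it by 0.5 kcal/mol in toluene: both count as about the same as in the gas phase. The conductor-like model and SMD lie within 0.5 kcal/mol of each other in the barrier, for each solvent. Charges are IAO charges. The labelled atoms are C1, N4 and O2 of the chain and C5 and C6 of the ring, and at them C1-C5 and O2-C6 form, C5-C6 drops to a single bond and C1-N4 drops to a double bond. At the transition state the labelled atoms bear 0.13 e less charge, signs aside, than at the reactant end of the path. Of every 100 steps computed alike whose labelled atoms bear over 0.10 e less charge, signs aside, at the transition state, acetonitrile in the conductor-like model lowers the barrier in 31, leaves it about the same in 35 and raises it in 34: this step is one of the 35 with about the same barrier; in SMD acetonitrile leaves this step's barrier about the same.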